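In `[H]/N=[CH:7]/[NH:3][C:9](C)=[O:8]` the nitrogen N3 carries one hydrogen and sits between two carbons. One is C7, the carbon of an imine group that bears a hydrogen of its own. The other is C9, the carbonyl carbon, which holds a methyl group and the oxygen O8. In `[H]/N=[CH:7]/[O:8]/[C:9](C)=[N:3]/[H]` the imine carbon C7 is attached to O8, and N3 remains on C9 alone.

Which bonds must change to get from one drawing to the other? O8-C7 forms and N3-C7 breaks. C9-O8 drops to a single bond, and C9-N3 rises to a double bond. The imine group thus moves from the nitrogen to the oxygen of the amide unit, while the hydrogen on N3 stays where it is.

What shape does the saddle point take? C7, N3, C9 and O8 are the reacting atoms, and at the transition state they form a ring of four atoms. The saddle point and the minima on both sides of it were optimised at B3LYP-D3(BJ)/def2-SVP; every other level named below is a single point on those geometries.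

How high does this four-atom arrangement lie above the reactant? A convention is needed for that: unless something else is named, an energy here is an electronic energy at B3LYP-D3(BJ)/def2-SVP in the gas phase, and a barrier is counted from the minimum at the reactant end of the path. The optimisation's own level yields a barrier of 60.9 kcal/mol in electronic energy above the minimum at the reactant end of the path at B3LYP-D3(BJ)/def2-SVP in the gas phase. The product end of the path is reached with a 22.9 kcal/mol reaction energy in electronic energy between the minima at the two ends of the path at B3LYP-D3(BJ)/def2-SVP in the gas phase.

What does the neighbouring level in name make of the same step? There the calculation finds a barrier of 60.7 kcal/mol in electronic energy above the minimum at the reactant end of the path at B3LYP/def2-SVP//B3LYP-D3(BJ)/def2-SVP in the gas phase, along with a 22.7 kcal/mol reaction energy in electronic energy between the minima at the two ends of the path at B3LYP/def2-SVP//B3LYP-D3(BJ)/def2-SVP in the gas phase. Against the starting level, in electronic energy in the gas phase, the change from B3LYP-D3(BJ)/def2-SVP to B3LYP/def2-SVP//B3LYP-D3(BJ)/def2-SVP moves the barrier, counted from the minimum at the reactant end of the path, by 0.3 kcal/mol, which counts as about the same.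

What comes out at the next level, which differs in both parts of its name? The single points give a barrier of 60.1 kcal/mol in electronic energy above the minimum at the reactant end of the path at M06-2X/def2-TZVP//B3LYP-D3(BJ)/def2-SVP in the gas phase, and the two minima are separated by a 19.4 kcal/mol reaction energy in electronic energy between the minima at the two ends of the path at M06-2X/def2-TZVP//B3LYP-D3(BJ)/def2-SVP in the gas phase. In electronic energy in the gas phase, the change from B3LYP-D3(BJ)/def2-SVP to M06-2X/def2-TZVP//B3LYP-D3(BJ)/def2-SVP moves the barrier, counted from the minimum at the reactant end of the path, by 0.8 kcal/mol, which counts as about the same.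

And at the remaining level? The step is computed with a barrier of 58.3 kcal/mol in electronic energy above the minimum at the reactant end of the path at ωB97M-V/def2-TZVP//B3LYP-D3(BJ)/def2-SVP in the gas phase, and with a 20.0 kcal/mol reaction energy in electronic energy between the minima at the two ends of the path at ωB97M-V/def2-TZVP//B3LYP-D3(BJ)/def2-SVP in the gas phase. In electronic energy in the gas phase, the change from B3LYP-D3(BJ)/def2-SVP to ωB97M-V/def2-TZVP//B3LYP-D3(BJ)/def2-SVP lowers the barrier, counted from the minimum at the reactant end of the path, by 2.7 kcal/mol.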